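Groups first. The reactant, `OCC[C@H]1CO1`, is an epoxide, a three-membered ring of one oxygen and two carbons, with a hydroxyethyl group on one of the carbons. Labelled, the whole reaction is `OCC[C@@H]1[O:9][CH2:7]1>>[H][H].OCC[C@@H]1[O+:9]=[C-:7]1`. A class means here the same pattern of bonds that form, break or change their order, between the same elements; its members are steps of two public data sets, computed anew. C7 is the ring methylene carbon: it bears H7a and H7b, and its two other bonds go to O9 and to the ring carbon next door. That neighbour bears one hydrogen and the side chain, two methylene units ending in a free hydroxyl group, and it is a stereocentre as drawn. O9 is the ring oxygen, with single bonds to the two ring carbons and nothing else. The hydroxyl oxygen at the end of the chain carries no label, and none of its bonds changes. There is one reactant and no partner, and both hydrogens that leave sit on the same carbon. C7-H7b breaks, C7-H7a breaks, H7b-H7a forms, and C7-O9 rises to a double bond. The products are molecular hydrogen, `[H][H]`, and `OCC[C@H]1[C-:7]=[O+:9]1`, whose ring now holds a carbon-oxygen double bond: C7 bears no hydrogen and a formal negative charge, and O9 bears a formal positive charge. At the saddle point C7, H7a and H7b form a three-membered ring, and C7-O9 lies outside it. Gas phase, electronic energies, barriers from the minimum at the reactant end of the path; the geometries come from B3LYP-D3(BJ)/def2-SVP. This step's barrier is 93.2 kcal/mol at B3LYP/def2-SVP and 92.8 kcal/mol at B3LYP-D3(BJ)/def2-SVP: it moves by -0.4 kcal/mol. In its class, 75 steps computed alike, the same change comes to -0.7 kcal/mol in the median and to between -0.9 kcal/mol and -0.5 kcal/mol in eight of ten: this step lies over the upper end of that span. Add the class's median to a barrier at B3LYP/def2-SVP: in eight of ten or more of these steps the sum lay within 0.2 kcal/mol of the barrier at B3LYP-D3(BJ)/def2-SVP; on a next step of the class allow for as much. On this step itself 93.2 kcal/mol with the median added gives 92.5 kcal/mol, 0.3 kcal/mol from the 92.8 kcal/mol at B3LYP-D3(BJ)/def2-SVP: outside that allowance; with nothing added the two barriers lie 0.4 kcal/mol apart; this step is one of the 75 steps counted.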